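Notes to self, one step only. Start with the groups at the reacting atoms. In `CC(C)[C:8](C(C)C)=[C:9]=O` C8 carries two isopropyl groups, each joined through its central carbon, and a double bond to C9. C9 carries one further double bond, to oxygen, and no hydrogen sits on it. That leaves C9 with two double bonds and two neighbours. The other molecule, `[CH:1]#[CH:5]`, has two carbons, C1 and C5, joined by a triple bond, with one hydrogen on each and no other group. The whole step as drawn: `CC(C)[C:8](C(C)C)=[C:9]=O.[CH:1]#[CH:5]>>CC(C)[C:8]1(C(C)C)[C:9](=O)[CH:1]=[CH:5]1`. As drawn, from left to right, this step is a [2+2] cycloaddition of a ketene with an alkyne to a cyclobutenone.

Two molecules go in and one comes out, with no atom lost on the way. Now read the arrow by its labels. C8-C5 forms: the carbon with the two isopropyl groups takes on one end of the alkyne. C9-C1 forms: the carbon that holds the oxygen takes on the other end. C8-C9 drops to a single bond, and C1-C5 drops from a triple to a double bond. As drawn, nothing breaks outright. The carbon-oxygen double bond stands on both sides of the arrow, and so do both isopropyl groups on C8 and the hydrogen on each alkyne carbon. The two alkyne ends carry the same substituent, one hydrogen, and the labels alone say which end meets which carbon of the ketene; the other pairing draws the same product.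

What is new in `CC(C)[C:8]1(C(C)C)[CH:5]=[CH:1][C:9]1=O` is a four-membered ring of carbons. C8 now bears four carbon neighbours: its two isopropyl groups, C9 and C5. C9 is a ring ketone carbon between C8 and C1, and C1 and C5 share the ring's double bond.

Both barriers count from the separated molecules, at B3LYP-D3(BJ)/def2-SVP, with geometries and harmonic frequencies of that level, as ideal gases at 298.15 K and 1 atm each; in this class two molecules meet at the saddle point. From electronic to Gibbs free energy a barrier adds three changes: zero-point energy, thermal enthalpy, and entropy times minus the temperature. This reaction's barrier: 25.3 kcal/mol in electronic energy, 36.9 kcal/mol in free energy; the correction is +11.6 kcal/mol. By itself the entropy term is +11.9 kcal/mol: two molecules that moved freely are one unit at the saddle point, and that motion is now vibration. Four in five of 70 counted reactions of the class show a correction from +10.2 kcal/mol to +13.6 kcal/mol, median +11.9 kcal/mol; here it lies inside that range. Adding 11.9 kcal/mol to the electronic barrier of each of these reactions gave the one in free energy to within 1.7 kcal/mol in at least four cases in five: the margin to keep. For this reaction the sum is 37.2 kcal/mol, the computed barrier 36.9 kcal/mol: a gap of 0.3 kcal/mol, inside the margin. B3LYP-D3(BJ)/def2-SVP puts this step's electronic barrier too low: on the same geometries ωB97M-V/def2-TZVP gives 33.6 kcal/mol.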